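Notes to self on the ethylene insertion. On seeing the structures, the forecaster thought of a four-centre exchange between a single bond and a double bond. The reactants are `C=C` and `C/C(C=O)=N/N`, and the product is `C/C(CCC=O)=N/N`. With labels the whole step is `[CH2:5]=[CH2:4].C/[C:2](=N/N)[CH:8]=O>>C/[C:2](=N/N)[CH2:4][CH2:5][CH:8]=O`.

What the drawings say, in my own reading. In the second reactant C2 bears a methyl group and the double bond to nitrogen, and it is bonded to the aldehyde carbon C8. In the product the two carbons of the alkene sit between them. C4-C2 forms. C5-C8 forms. C2-C8 breaks. The double bond C4-C5 drops to a single bond. The four reacting atoms make a ring of four at the transition state.

Now the forecast. The forecaster reasoned that this four-centre exchange is an orbitally disfavoured arrangement for a thermal step. It reasoned that no closed-shell cyclic overlap could stabilise such a saddle point, so the activation energy should be large. The groups on C2 and C8 were expected to help a little. The forecaster argued that the nitrogen side could spread out developing radical or cationic character at C2, and that the aldehyde oxygen could do the same at C8. The forecaster judged the alkene to be unpolarised, so the two new bonds should come out of like but unequal length. It expected the bond to C2 to be the shorter of the two new bonds. On the look of the saddle point, the forecaster thought that breaking and forming would roughly balance, so the transition state should be central.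

Then the calculation, geometry before anything else. The four-membered ring at the saddle point has C4-C2 at 1.92 Å and C5-C8 at 1.88 Å and C2-C8 at 1.57 Å at the transition state. Setting the two new bonds side by side: C5-C8 at the transition state, 1.88 Å, is shorter than C4-C2, 1.92 Å.

A note on definitions before the bond orders: by bond order is meant the Wiberg bond order in the IAO basis, by charge the IAO charge, at B3LYP-D3(BJ)/def2-SVP on the data set's geometries. The calculation gives C4-C2 with a bond order of 0.51 at the transition state and C5-C8 with a bond order of 0.56. The bond between the two substituted carbons appears as C2-C8 with a bond order of 0.89, and the alkene bond as C4-C5 with a bond order of 1.21. As shares of each bond's change: C4-C2 has made 51% of its change in bond order, and C5-C8 has made 57% of its change in bond order. For the breaking bond, C2-C8 has made 21% of its change in bond order. Two comparisons follow from the calculation: C4-C2 is further along than C2-C8 at the transition state, and at the transition state, C2-C8 is less advanced than C5-C8. So forming runs ahead of breaking, where the forecaster had expected a rough balance. Over all three, on average the three forming and breaking bonds stand at 43% of their change in bond order at the transition state. The calculation also gives a synchronicity of 0.74 at the transition state.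

Charges, for later reference. On the alkene carbons the calculation gives C4 with a charge of -0.17 e at the transition state and C5 with a charge of -0.35 e. On the other two ring atoms it gives C2 with a charge of 0.06 e and C8 with a charge of 0.17 e.

Now the energies, and the convention for them: energies are given in electronic energy at B3LYP-D3/TZVP in the gas phase, unless something else is named, and a barrier is counted from the separate reactants, each as the data set optimised it on its own. Bond orders and charges are ours, at B3LYP-D3(BJ)/def2-SVP on the geometries of the RGD1 data set; the energies are that set's own, at B3LYP-D3/TZVP; the set assigned the saddle point to this reaction with a trained classifier, and it reports no path followed from it at a DFT level. The calculation gives a 51.0 kcal/mol barrier in electronic energy at B3LYP-D3/TZVP in the gas phase (above the separate reactants, each as the data set optimised it on its own). For the balance of the two sides it gives a reaction energy of -19.7 kcal/mol in electronic energy at B3LYP-D3/TZVP in the gas phase (between the molecules of the two sides, each as the data set optimised it on its own). For the way back it gives a 70.8 kcal/mol reverse barrier in electronic energy at B3LYP-D3/TZVP in the gas phase (above the product as the data set optimised it on its own).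

Verdicts, item by item. On the barrier: the blind forecast of 75.0 kcal/mol for the barrier in electronic energy at B3LYP-D3/TZVP in the gas phase (above the separate reactants, each as the data set optimised it on its own) came out 24.0 kcal/mol too high. On the bond to the carbon with the methyl group: the blind forecast of 2.12 Å for C4-C2 at the transition state came out 0.20 Å too long. On the bond to the aldehyde carbon: the forecast of 2.28 Å for C5-C8 came out 0.40 Å too long. On the character of the saddle point: the blind forecast that the transition state would be central holds: the saddle point is central.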